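The forecaster thought first of a cycloaddition in which a three-atom unit adds across a double bond held in a small ring. Let us put the structures on the board before we follow that thought. The whole change is `Fc1ccc([C:3]#[N+:4][O-:7])cc1.C1[CH:1]=[CH:8]1>>Fc1ccc([C:3]2=[N:4][O:7][C@@H:8]3C[C@H:1]23)cc1`. To fix the names we will use, partner A is `[O-:7][N+:4]#[C:3]c1ccc(F)cc1`, which bears C3, N4 and O7, and partner B is `[CH:8]1=[CH:1]C1`, which bears C1 and C8. In partner A the carbon C3 carries the fluorinated aryl ring on one side and the triple bond to N4 on the other, and N4 carries O7 with its formal negative charge. In partner B the atoms C1 and C8 share the double bond of a three-membered ring, and a methylene group joins them on the other side. In the product C3-C1 is a new bond and O7-C8 is a new bond, so a five-membered ring closes, and it shares the edge C1-C8 with the three-membered ring that is still there. As drawn, C3-N4 drops to a double bond. As drawn, C1-C8 drops to a single bond.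

Now the reasoning from the structures alone. The forecaster reasoned that the small ring of partner B would decide the height of the barrier. It reasoned that the carbons of the double bond should already be bent toward the shape that bond formation asks of them. Turning the double bond into a single bond inside that ring was expected to release a great deal of energy, so the reaction should be strongly exothermic. The forecaster concluded that the barrier should therefore lie well below that of an ordinary alkene with the same partner. The aryl group on C3 was mistakenly thought to be remote from the reacting atoms, though it is bonded directly to one of them, and the forecaster expected it to change the barrier only slightly upward. A reaction with that much energy to release should, the forecaster argued, pass through an early transition state with long forming bonds. The forecaster expected the carbon-carbon contact to be the shorter of the two.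

We turn to what the calculation has for us, geometry first. On the course of the path, the path runs in one stage, and at the saddle point the reacting atoms form a ring of five atoms. The carbon end of partner A comes in with C3-C1 measuring 2.27 Å at the transition state. About that contact, the forecast of 2.25 Å for C3-C1 was 0.02 Å too short, which counts as a hit. At the oxygen end the optimised structure has O7-C8 measuring 2.42 Å. The forecast of 2.40 Å for O7-C8 was 0.02 Å too short, which counts as a hit. For scale, the finished ring shows C3-C1 measuring 1.49 Å at the product end of the path and O7-C8 measuring 1.41 Å.

How far have the bonds come in electronic terms? A word on the bookkeeping: charges are IAO charges and bond orders are Wiberg bond orders in the IAO basis, at B3LYP-D3(BJ)/def2-SVP. By that count C3-C1 stands at 23% of its change in bond order at the transition state, and O7-C8 stands at 18% of its change in bond order. We also note that on average the two forming bonds stand at 20% of their change in bond order. Where the saddle point lies on the path is then our question: the blind forecast that the transition state would be early holds: the saddle point is early.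

What does it cost to get there? Here we need a convention, and ours is this: energies are given in electronic energy at ωB97M-V/def2-TZVP//B3LYP-D3(BJ)/def2-SVP in the gas phase, unless something else is named, and a barrier is counted from the complex of the two partners. We can split the climb between the two molecules, and the 13.2 kcal/mol of electronic energy to distort partner A, the 3.8 kcal/mol of electronic energy to distort partner B and the electronic interaction energy of -11.5 kcal/mol between them add up to the barrier of 5.5 kcal/mol in electronic energy above the separated molecules at B3LYP-D3(BJ)/def2-SVP in the gas phase. At the far end of the path the computed profile shows a reaction energy in electronic energy between the minima at the two ends of the path at ωB97M-V/def2-TZVP//B3LYP-D3(BJ)/def2-SVP in the gas phase that comes to -72.1 kcal/mol. That leaves the height of the saddle point itself, for which we find a 13.1 kcal/mol barrier in electronic energy above the complex of the two partners at ωB97M-V/def2-TZVP//B3LYP-D3(BJ)/def2-SVP in the gas phase. On the height, the blind forecast of 7.0 kcal/mol for the barrier in electronic energy above the complex of the two partners at ωB97M-V/def2-TZVP//B3LYP-D3(BJ)/def2-SVP in the gas phase was 6.1 kcal/mol too low.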